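The bonds to be made and broken in `C1CC1[C:1]#[CH:2].Cl[B:6](Cl)[Cl:9]>>Cl[B:6](Cl)/[C:1](C1CC1)=[CH:2]\[Cl:9]` are these: C1-B6 and C2-Cl9 form, and B6-Cl9 breaks. The step drawn here, read from left to right, is a haloboration of an alkyne, boron and the halogen adding to one side over four centres. From the structures, C1 is the alkyne carbon that bears the three-membered carbon ring, and C2 is the alkyne carbon that bears hydrogen. B6 becomes attached to C1, and Cl9 becomes attached to C2. B6 keeps its other two chlorine atoms, while C1-C2, drawn as a triple bond on the left, is drawn as a double bond on the right.

The saddle point of this step and the minima on both sides were optimised at B3LYP-D3(BJ)/def2-SVP in gas phase. Every other level below is a single point on those geometries. What barrier does each level assign to this saddle point, and what reaction energy? How far does each barrier lie from the one at the geometry's own level?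

Unless something else is named, barriers are counted from the separated molecules and given in electronic energy, in the gas phase, at B3LYP-D3(BJ)/def2-SVP. The optimised saddle point carries a 13.6 kcal/mol barrier above the separated molecules, in electronic energy at B3LYP-D3(BJ)/def2-SVP in the gas phase. Between the two sides of the arrow, the calculation finds a reaction energy that comes to -18.7 kcal/mol between the separate, relaxed molecules of the two sides, in electronic energy at B3LYP-D3(BJ)/def2-SVP in the gas phase.

The next level to take is B3LYP/6-31G(d). Its name begins like that of the geometry's own level, and its basis set is another. The single point on the saddle point yields a 22.0 kcal/mol barrier above the separated molecules, in electronic energy at B3LYP/6-31G(d)//B3LYP-D3(BJ)/def2-SVP in the gas phase. For the two sides of the step, the computed value is a reaction energy that comes to -13.0 kcal/mol between the separate, relaxed molecules of the two sides, in electronic energy at B3LYP/6-31G(d)//B3LYP-D3(BJ)/def2-SVP in the gas phase. Set against B3LYP-D3(BJ)/def2-SVP, B3LYP/6-31G(d)//B3LYP-D3(BJ)/def2-SVP raises the barrier, counted from the separated molecules, by 8.4 kcal/mol; both barriers are in electronic energy in the gas phase.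

Now the basis set stays and the name changes: PBE0-D3(BJ)/def2-SVP has the basis set of the geometry's own level. For the saddle point this means a 10.4 kcal/mol barrier above the separated molecules, in electronic energy at PBE0-D3(BJ)/def2-SVP//B3LYP-D3(BJ)/def2-SVP in the gas phase. The two sides of the arrow come with a reaction energy that comes to -21.7 kcal/mol between the separate, relaxed molecules of the two sides, in electronic energy at PBE0-D3(BJ)/def2-SVP//B3LYP-D3(BJ)/def2-SVP in the gas phase. Set against B3LYP-D3(BJ)/def2-SVP, PBE0-D3(BJ)/def2-SVP//B3LYP-D3(BJ)/def2-SVP lowers the barrier, counted from the separated molecules, by 3.2 kcal/mol; both barriers are in electronic energy in the gas phase.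

Two levels remain, and each has a name and a basis set of its own. The first of them is M06-2X/6-311+G(d,p). The saddle point here stands at an 18.1 kcal/mol barrier above the separated molecules, in electronic energy at M06-2X/6-311+G(d,p)//B3LYP-D3(BJ)/def2-SVP in the gas phase. Its two sides carry a reaction energy that comes to -14.4 kcal/mol between the separate, relaxed molecules of the two sides, in electronic energy at M06-2X/6-311+G(d,p)//B3LYP-D3(BJ)/def2-SVP in the gas phase. Set against B3LYP-D3(BJ)/def2-SVP, M06-2X/6-311+G(d,p)//B3LYP-D3(BJ)/def2-SVP raises the barrier, counted from the separated molecules, by 4.5 kcal/mol; both barriers are in electronic energy in the gas phase.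

Last comes a 17.9 kcal/mol barrier above the separated molecules, in electronic energy at ωB97M-V/def2-TZVP//B3LYP-D3(BJ)/def2-SVP in the gas phase. Across the arrow stands a reaction energy that comes to -15.1 kcal/mol between the separate, relaxed molecules of the two sides, in electronic energy at ωB97M-V/def2-TZVP//B3LYP-D3(BJ)/def2-SVP in the gas phase. Set against B3LYP-D3(BJ)/def2-SVP, ωB97M-V/def2-TZVP//B3LYP-D3(BJ)/def2-SVP raises the barrier, counted from the separated molecules, by 4.3 kcal/mol; both barriers are in electronic energy in the gas phase.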